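Reaction as drawn: `C/[N:8]=[C:3](C)/[CH:2]=[CH:9]\[O:6][SiH:1](C)C>>C[N:8](/[C:3](C)=[CH:2]\[CH:9]=[O:6])[SiH:1](C)C`. Reading the groups off it: O6 carries the silyl group, and Si1 bears one hydrogen and two methyl groups; at the other end of the molecule N8 carries one methyl group and C3 carries another, while C2 and C9 bear one hydrogen each.

The step drawn here, read from left to right, is a 1,5-shift of a silyl group from oxygen to nitrogen.

Note for later, start with the reactant. It is an open chain, with five non-hydrogen atoms running from one reacting end to the other: N8, C3, C2, C9, O6. One end is an imine: N8 is double-bonded to C3. The other end is a silyl enol ether: C2 is double-bonded to C9, C9 is singly bonded to O6, and O6 is singly bonded to Si1. The single bond C3-C2 links the two double bonds, so the chain is conjugated as drawn. No atom carries a formal charge, on either side of the arrow, and the two molecules are isomers.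

Now the bonds. One bond forms and one breaks, both at silicon: N8-Si1 forms and O6-Si1 breaks. Four bonds in the chain change order in the same step. C3-C2 rises to a double bond, and so does C9-O6. N8-C3 drops to a single bond, and so does C2-C9. Si1 keeps its hydrogen and its two methyl groups throughout.

What is new in the product: C9 is now an aldehyde carbon, with O6 as its carbonyl oxygen, free of silicon. N8 is now an amine nitrogen with three single bonds, to its methyl group, to C3 and to Si1, and it sits on the new double bond C3-C2, which makes that end an enamine.

Counted from the reactant at its lowest located minimum; in this class one molecule passes through the saddle point; all at B3LYP-D3(BJ)/def2-SVP, geometries and harmonic frequencies too, as an ideal gas at 298.15 K and 1 atm. From electronic to Gibbs free energy a barrier adds three changes: zero-point energy, thermal enthalpy, and entropy times minus the temperature. This reaction's barrier: 8.4 kcal/mol in electronic energy, 11.2 kcal/mol in free energy; the correction is +2.8 kcal/mol. The entropy term alone comes to +3.1 kcal/mol: a single molecule keeps its translation and nearly all its rotation on the way to the saddle point. Four in five of 46 counted reactions of the class show a correction from +1.7 kcal/mol to +3.6 kcal/mol, median +2.3 kcal/mol; here it lies inside that range. A margin of 1.3 kcal/mol around the electronic barrier plus 2.3 kcal/mol took in at least four in five of these reactions: keep it for a further reaction. For this reaction the sum is 10.7 kcal/mol, the computed barrier 11.2 kcal/mol: a gap of 0.5 kcal/mol, inside the margin.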